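The bonds to be made in `C[N-:3][N+:6]#[C:8]C(F)(F)F.C[C:5](c1cccs1)=[O:2]>>C[N:3]1[N:6]=[C:8](C(F)(F)F)[O:2][C@@:5]1(C)c1cccs1` are C8-O2 and N3-C5. Two multiple bonds pay for them: C8-N6 drops from a triple to a double bond, and O2-C5 drops to a single bond.

As drawn, from left to right, this step is a 1,3-dipolar cycloaddition of a nitrile imine to a carbonyl group.

What does the first molecule bring? In `C[N-:3][N+:6]#[C:8]C(F)(F)F` a chain runs through N3, N6 and C8. N3 bears a methyl group and the formal negative charge. N6 stands between N3 and C8, bears the formal positive charge and is triple-bonded to C8. C8 carries the trifluoromethyl group.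

What does the second molecule bring? The ketone `C[C:5](c1cccs1)=[O:2]` has its carbonyl carbon at C5 and its oxygen at O2. Besides O2, C5 bears a methyl group and a thiophene ring, attached through the ring carbon next to sulfur.

What is new in the product? In `C[N:3]1[N:6]=[C:8](C(F)(F)F)[O:2][C@@:5]1(C)c1cccs1` the two new bonds close a ring of five atoms, and the formal charges are gone. N3 now bears its methyl group, N6 and C5. C8 bears the trifluoromethyl group, O2 and its double bond to N6. O2 links C8 to C5. C5 has become a stereocentre, drawn in one configuration, with four different substituents: N3, O2, the methyl group and the thiophene ring.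

Geometries from B3LYP-D3(BJ)/def2-SVP; on them electronic energies in the gas phase, barriers from the separated molecules.

This step's barrier reads 13.6 kcal/mol at M06-2X/def2-TZVP and 10.1 kcal/mol at ωB97M-V/def2-TZVP, a move by -3.5 kcal/mol. In its class 60 steps are computed alike, median move -2.3 kcal/mol; between -3.3 kcal/mol and -1.5 kcal/mol fall eight of ten moves: this step lies under the lower end of that span. What carries over to a next step computed alike is the barrier at M06-2X/def2-TZVP plus the class's median, with an allowance of 1.0 kcal/mol, as an estimate of the barrier at ωB97M-V/def2-TZVP: in the class itself that held for eight of ten or more of the steps. Left as they are, this step's two barriers are 3.5 kcal/mol apart; counting the median in, the sum is 11.3 kcal/mol, the distance 1.2 kcal/mol: outside the allowance. This step is one of the 60 steps counted.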